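I start from what all four paths share. The two molecules are `C[CH:3]=[N+:6]=[N-:9]` and `CS[C:5](C)=[CH2:2]`. On the nitrogen side, C3 carries a methyl group and one hydrogen, N6 has the formal positive charge and N9 the formal negative one. On the sulfur side, C5 carries a methyl group and the methylthio group, and C2 is a methylene end. Two bonds form on each path, and each time a five-membered ring closes. C3-N6 drops to a single bond. C5-C2 drops to a single bond. C3 and C5 both become stereocentres.

Now the fork. The ends can pair in two ways. Path 4 joins C3 to C5 and N9 to C2: `C[CH:3]=[N+:6]=[N-:9].CS[C:5](C)=[CH2:2]>>CS[C@@:5]1(C)[C@@H:3](C)[N:6]=[N:9][CH2:2]1`. Its product is `CS[C@:5]1(C)[CH2:2][N:9]=[N:6][C@@H:3]1C`. Path 3 forms the same two bonds, C3-C5 and N9-C2, and ends at `CS[C@:5]1(C)[CH2:2][N:9]=[N:6][C@H:3]1C`. Those two products differ in the configuration drawn at C3. Path 2 joins C3 to C2 and N9 to C5: `C[CH:3]=[N+:6]=[N-:9].CS[C:5](C)=[CH2:2]>>CS[C@:5]1(C)[N:9]=[N:6][C@@H:3](C)[CH2:2]1`. Its product is `CS[C@@:5]1(C)[CH2:2][C@H:3](C)[N:6]=[N:9]1`. Path 1 forms C3-C2 and N9-C5 as well, and ends at `CS[C@@:5]1(C)[CH2:2][C@@H:3](C)[N:6]=[N:9]1`. Again the two products differ at C3.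

Three things are open. Does the pairing of the ends change the barrier? Does the configuration at C3 change it? And what goes along with the barrier?

I need my terms fixed. By bond order is meant the Wiberg bond order in the IAO basis, by charge the IAO charge, at B3LYP-D3(BJ)/def2-SVP. On every path the reacting atoms form a ring of five atoms at the transition state. How far apart are the new partners there? I take the distances in turn. The optimised structure shows C3-C5 at 2.29 Å and N9-C2 at 2.21 Å at the transition state of path 4. Next comes C3-C2 at 2.21 Å and N9-C5 at 2.39 Å at the transition state of path 2. Then I read C3-C2 at 2.21 Å and N9-C5 at 2.39 Å at the transition state of path 1. The remaining one is C3-C5 at 2.29 Å and N9-C2 at 2.21 Å at the transition state of path 3.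

Now I need energies. The setting, unless another is named: electronic energy, ωB97M-V/def2-TZVP//B3LYP-D3(BJ)/def2-SVP, the gas phase, with a barrier measured from the separated molecules. How high is each barrier? In the calculation, in rising order of the barrier in electronic energy above the separated molecules at ωB97M-V/def2-TZVP//B3LYP-D3(BJ)/def2-SVP in the gas phase: path 1, 13.7 kcal/mol, and path 2, 14.0 kcal/mol, about the same; path 3, 15.7 kcal/mol, and path 4, 15.9 kcal/mol, about the same.

I compare the two paths that share the pairing of C3 with C2. The barrier in electronic energy above the separated molecules at ωB97M-V/def2-TZVP//B3LYP-D3(BJ)/def2-SVP in the gas phase of path 1 and that of path 2 lie 0.3 kcal/mol apart, which counts as about the same. Path 1 and path 2 lie too close to name a winner. Now I set path 1 beside path 3. The barrier in electronic energy above the separated molecules at ωB97M-V/def2-TZVP//B3LYP-D3(BJ)/def2-SVP in the gas phase of path 1 lies 2.0 kcal/mol below that of path 3. Path 4 gets the same comparison. The barrier in electronic energy above the separated molecules at ωB97M-V/def2-TZVP//B3LYP-D3(BJ)/def2-SVP in the gas phase of path 1 lies 2.2 kcal/mol below that of path 4.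

Where on the path do the four transition states stand? The transition state is early in all four paths. How do the two new bonds of path 4 stand against each other? At the transition state of path 4, C3-C5 and N9-C2 are about equally far along. Path 3 gets the same question. At the transition state of path 3, C3-C5 and N9-C2 are about equally far along.

I turn to the terminal nitrogen. In rising order of the charge on N9 at the transition state: path 1, -0.13 e, and path 2, -0.13 e, about the same; path 3, -0.09 e, and path 4, -0.09 e, about the same. Does the charge on N9 go along with the barrier here?

Among the four paths, in every pair that differs in both, the lower barrier in electronic energy above the separated molecules at ωB97M-V/def2-TZVP//B3LYP-D3(BJ)/def2-SVP in the gas phase goes with the more negative charge on N9 at the transition state.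

Now the reaction energies. Computed for the four products, in rising order of the reaction energy in electronic energy between the separate, relaxed molecules of the two sides at ωB97M-V/def2-TZVP//B3LYP-D3(BJ)/def2-SVP in the gas phase: path 2, -42.7 kcal/mol, and path 1, -42.3 kcal/mol, about the same; path 3, -39.3 kcal/mol, and path 4, -38.4 kcal/mol, about the same. Does the reaction energy go along with the barrier here?

Among the four paths, in every pair that differs in both, the lower barrier in electronic energy above the separated molecules at ωB97M-V/def2-TZVP//B3LYP-D3(BJ)/def2-SVP in the gas phase goes with the lower reaction energy between the separate, relaxed molecules of the two sides.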